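`c1csc([C:1]#[N+:4][O-:6])c1.CN(C)[C:2]#[N:8]`

Two bonds have to be made, C1-N8 and O6-C2, in the step `c1csc([C:1]#[N+:4][O-:6])c1.CN(C)[C:2]#[N:8]>>CN(C)[c:2]1[o:6][n:4][c:1](-c2cccs2)[n:8]1`. On the left, C1 carries the thiophene ring and is joined to N4, which in turn is joined to O6. In the other molecule, C2 carries the dimethylamino group and is joined to N8. C1-N4 and N8-C2 are triple bonds on the left and ring bonds on the right. The product ring runs O6, N4, C1, N8, C2 and back to O6, five atoms in all. The step drawn here, read from left to right, is a 1,3-dipolar cycloaddition of a nitrile oxide to a cyano group.

At the saddle point the reacting atoms form a ring of five atoms. This saddle point and the minima on both sides were optimised at B3LYP-D3(BJ)/def2-SVP in the gas phase, and every other level enters as a single point on those geometries. How high does the saddle point stand, and how far does that number differ from level to level? What does the reaction energy come to at each of them? Unless something else is named, an energy here is an electronic energy at B3LYP-D3(BJ)/def2-SVP in the gas phase and a barrier is counted from the separated molecules.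

Take the shifts one level at a time, each counted from the geometry's own level. To begin with, going from B3LYP-D3(BJ)/def2-SVP to B3LYP/6-31G(d)//B3LYP-D3(BJ)/def2-SVP, in electronic energy in the gas phase, raises the barrier, counted from the separated molecules, by 4.5 kcal/mol. For the second level, going from B3LYP-D3(BJ)/def2-SVP to B3LYP-D3(BJ)/def2-TZVP//B3LYP-D3(BJ)/def2-SVP, in electronic energy in the gas phase, raises the barrier, counted from the separated molecules, by 3.0 kcal/mol. With the third, going from B3LYP-D3(BJ)/def2-SVP to ωB97M-V/def2-TZVP//B3LYP-D3(BJ)/def2-SVP, in electronic energy in the gas phase, raises the barrier, counted from the separated molecules, by 3.7 kcal/mol. And for the fourth, going from B3LYP-D3(BJ)/def2-SVP to ωB97X-D/6-311+G(d,p)//B3LYP-D3(BJ)/def2-SVP, in electronic energy in the gas phase, raises the barrier, counted from the separated molecules, by 5.4 kcal/mol.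

Now the barriers themselves, in the same order of levels: keeping the structures of the saddle point and of the minima on both sides as B3LYP-D3(BJ)/def2-SVP gave them, the barrier in electronic energy above the separated molecules in the gas phase is 8.4 kcal/mol at B3LYP-D3(BJ)/def2-SVP, 12.9 kcal/mol at B3LYP/6-31G(d), 11.4 kcal/mol at B3LYP-D3(BJ)/def2-TZVP, 12.1 kcal/mol at ωB97M-V/def2-TZVP and 13.8 kcal/mol at ωB97X-D/6-311+G(d,p).

The reaction energies rest on the minima of the two sides alone, and they are taken here in that same order. For the whole step the calculation gives a -64.2 kcal/mol reaction energy between the separate, relaxed molecules of the two sides, in electronic energy at B3LYP-D3(BJ)/def2-SVP in the gas phase. Next stands a -61.3 kcal/mol reaction energy between the separate, relaxed molecules of the two sides, in electronic energy at B3LYP/6-31G(d)//B3LYP-D3(BJ)/def2-SVP in the gas phase. Then comes a -57.9 kcal/mol reaction energy between the separate, relaxed molecules of the two sides, in electronic energy at B3LYP-D3(BJ)/def2-TZVP//B3LYP-D3(BJ)/def2-SVP in the gas phase. The third single point yields a -69.8 kcal/mol reaction energy between the separate, relaxed molecules of the two sides, in electronic energy at ωB97M-V/def2-TZVP//B3LYP-D3(BJ)/def2-SVP in the gas phase. The fourth yields a -65.4 kcal/mol reaction energy between the separate, relaxed molecules of the two sides, in electronic energy at ωB97X-D/6-311+G(d,p)//B3LYP-D3(BJ)/def2-SVP in the gas phase.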